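What does the barrier of the step below mean, given that one saddle point can be quoted as several correct numbers?

The ring of atoms in which the bonds change holds five atoms, and the reaction as drawn shows them: `Fc1ccccc1[C:2]#[N+:7][O-:3].COC[C:6]#[CH:8]>>COC[c:6]1[c:2](-c2ccccc2F)[n:7][o:3][cH:8]1`. C2, N7 and O3 come from the molecule with the fluorophenyl group, C6 and C8 from the molecule with the methoxy group. As drawn, from left to right, this step is a 1,3-dipolar cycloaddition of a nitrile oxide to an alkyne. Two bonds form, C2-C6 and O3-C8, and the five atoms close to a ring in the product. The fluorophenyl group stays on C2, the methoxymethyl group stays on C6, and C8 keeps its hydrogen.

Three things are open. In which kind of energy is the height of the saddle point stated? From which starting point is it counted? And where does the step lead?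

Barriers are counted from the separated molecules; unless something else is named they are given in electronic energy, in the gas phase, at ωB97M-V/def2-TZVP//B3LYP-D3(BJ)/def2-SVP. On that footing the calculation gives a 13.4 kcal/mol barrier in electronic energy above the separated molecules at ωB97M-V/def2-TZVP//B3LYP-D3(BJ)/def2-SVP in the gas phase.

The same saddle point now passes through the other kinds of energy. Zero-point energy comes in next, with a 14.1 kcal/mol barrier in electronic energy with zero-point energy above the separated molecules at ωB97M-V/def2-TZVP//B3LYP-D3(BJ)/def2-SVP in the gas phase. Enthalpy brings a 13.7 kcal/mol barrier in enthalpy above the separated molecules at ωB97M-V/def2-TZVP//B3LYP-D3(BJ)/def2-SVP in the gas phase. The free energy of activation is the difference in free energy between the transition state and the reactants, the quantity that enters the rate of a step. The harmonic treatment of the vibrations yields a 27.2 kcal/mol barrier in free energy (harmonic, 1 atm) above the separated molecules at ωB97M-V/def2-TZVP//B3LYP-D3(BJ)/def2-SVP in the gas phase. A separate treatment of the low modes leads to a 27.9 kcal/mol barrier in free energy (low modes after Grimme, 1 atm) above the separated molecules at ωB97M-V/def2-TZVP//B3LYP-D3(BJ)/def2-SVP in the gas phase. The last change concerns the standard state. For the harmonic treatment the new standard state gives a 25.3 kcal/mol barrier in free energy (harmonic, 1 M) above the separated molecules at ωB97M-V/def2-TZVP//B3LYP-D3(BJ)/def2-SVP in the gas phase. For the treatment of the low modes it gives a 26.0 kcal/mol barrier in free energy (low modes after Grimme, 1 M) above the separated molecules at ωB97M-V/def2-TZVP//B3LYP-D3(BJ)/def2-SVP in the gas phase.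

The second question concerns the starting point. The two molecules meet in a complex on the way to the saddle point, and that minimum at the reactant end of the path is a starting point of its own. The same saddle point then carries a 20.0 kcal/mol barrier in electronic energy above the complex of the two partners at ωB97M-V/def2-TZVP//B3LYP-D3(BJ)/def2-SVP in the gas phase. Its counterpart with the low modes treated apart is a 21.3 kcal/mol barrier in free energy (low modes after Grimme, 1 atm) above the complex of the two partners at ωB97M-V/def2-TZVP//B3LYP-D3(BJ)/def2-SVP in the gas phase. Counted from the complex of the two partners the barrier in electronic energy at B3LYP-D3(BJ)/def2-SVP in the gas phase is 9.3 kcal/mol higher than counted from the separated molecules. One caution: in a basis of this size each partner borrows the other's basis functions once the two are close, which lowers the complex and the transition state by a few kcal/mol against the separated molecules (basis-set superposition).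

The third question is where the step leads. The path shows a -72.6 kcal/mol reaction energy in electronic energy between the minima at the two ends of the path at B3LYP-D3(BJ)/def2-SVP in the gas phase. The step has a -78.1 kcal/mol reaction energy in electronic energy between the minima at the two ends of the path at ωB97M-V/def2-TZVP//B3LYP-D3(BJ)/def2-SVP in the gas phase.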